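Let us begin with what the forecaster could see: the structures, the bonds that change, the level of theory, the medium and the question asked. What it could not see was any number from the calculation. You now have the same view of the reaction: `[BH3-:4][NH3+:7].c1cc([C:3](C2CC2)=[O:2])co1>>[BH2:4][NH2:7].c1cc([C@@H:3](C2CC2)[OH:2])co1`. The step drawn here, read from left to right, is a transfer of two hydrogens from an amine borane to a carbonyl group. In the drawing, partner A is `[BH3-:4][NH3+:7]`, which bears B4, H7, N7 and H4, and partner B is `[O:2]=[C:3](c1ccoc1)C1CC1`, which bears O2 and C3.

What can you read off the structures? On the left, B4 is joined to N7, B4 carries H4 and N7 carries H7. C3 is double-bonded to O2 and also carries a furyl ring and a cyclopropyl ring. On the right, the former H4 is bonded to C3 and the former H7 is bonded to O2. So two bonds break, B4-H4 and H7-N7, and two bonds form, H4-C3 and H7-O2. C3-O2 drops to a single bond.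

How high should the climb be? The forecaster reasoned that the furyl ring and the cyclopropyl ring would both donate into the carbonyl group. It expected hydride attack at C3 to be harder for that reason than at a plain aliphatic ketone. It argued that the barrier from the encounter complex should therefore be somewhat raised.

What about the lengths at the saddle point? The forecaster expected B4-H4 to be stretched but unbroken. It expected H4-C3 to remain somewhat longer than a normal carbon-hydrogen bond, with H4 roughly midway. And the saddle point as a whole? The forecaster concluded that it would sit near the middle of the path.

Now we turn to the calculation. Before any energy, note that unless something else is named, an energy here is an electronic energy at ωB97X-D/def2-TZVP on geometries from B3LYP-D3(BJ)/def2-SVP in the gas phase, and a barrier is counted from the complex of the two partners. The path runs in one stage, and its saddle point has a single imaginary frequency of 981i cm-1.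

What does it cost to reach that saddle point? The 24.8 kcal/mol of electronic energy to distort partner A, the 17.1 kcal/mol of electronic energy to distort partner B and the electronic interaction energy of -37.1 kcal/mol between them add up to the barrier of 4.8 kcal/mol in electronic energy above the separated molecules at B3LYP-D3(BJ)/def2-SVP in the gas phase. For the step itself, the calculation gives a barrier of 20.7 kcal/mol in electronic energy above the complex of the two partners at ωB97X-D/def2-TZVP//B3LYP-D3(BJ)/def2-SVP in the gas phase. The blind forecast of 25.0 kcal/mol for the barrier in electronic energy above the complex of the two partners at ωB97X-D/def2-TZVP//B3LYP-D3(BJ)/def2-SVP in the gas phase was 4.3 kcal/mol too high. At the other end of the step stands a reaction energy of -8.0 kcal/mol in electronic energy between the minima at the two ends of the path at ωB97X-D/def2-TZVP//B3LYP-D3(BJ)/def2-SVP in the gas phase.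

Now follow H4 as it travels. The optimised structures have B4-H4 measuring 1.23 Å at the reactant end of the path, then B4-H4 measuring 1.37 Å at the transition state. The forecast of 1.40 Å for B4-H4 was 0.03 Å too long, which counts as a hit. Look next at the receiving side, where the saddle point has H4-C3 measuring 1.40 Å. The forecast of 1.45 Å for H4-C3 was 0.05 Å too long, which counts as a hit.

What is the other hydrogen doing in the same step? The saddle point places it with H7-N7 measuring 1.19 Å, beside H7-O2 measuring 1.30 Å. Along the path H7-O2 and H7-N7 change together.

Lengths are one measure, and you will want a second. Here by bond order is meant the Wiberg bond order in the IAO basis, by charge the IAO charge, at B3LYP-D3(BJ)/def2-SVP. For the two bonds at H4, the saddle point has a bond order of 0.51 for B4-H4 at the transition state and a bond order of 0.41 for H4-C3. And the two bonds between heavy atoms? There the calculation has a bond order of 1.29 for C3-O2 and a bond order of 0.93 for B4-N7.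

Where does the charge go? Partner A has given up 0.24 e of charge at the transition state, and partner B has taken up 0.24 e of charge at the transition state. At the oxygen end, you find a charge of -0.47 e on O2 at the reactant end of the path, then a charge of -0.56 e on O2 at the transition state.

How far has each bond come? B4-H4 has covered 47% of the way to its product bond order, and H4-C3 has covered 44% of the way to its product bond order. For the bonds at H7, H7-N7 has covered 34% of the way to its product bond order, and H7-O2 has covered 35% of the way to its product bond order. Over all four, on average the four forming and breaking bonds stand at 40% of their change in bond order. As for the look of the saddle point, the blind forecast that the transition state would be central holds: the saddle point is central.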